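`[CH:1]#[N+:2][O-:4].CCC[C:5]#[N:8]`

What does one ethyl group, put in place of a hydrogen on C1, do to this ring closure?

The hydrogen member is drawn as `[CH:1]#[N+:2][O-:4].CCC[C:5]#[N:8]>>CCC[c:5]1[o:4][n:2][cH:1][n:8]1`. The ethyl member starts from `CC[C:1]#[N+:2][O-:4]` and meets the same partner, `CCC[C:5]#[N:8]`. In both members two bonds form, C1-N8 and O4-C5, and a ring of five atoms closes that runs C5, O4, N2, C1, N8. The varied group sits directly on C1, an atom that takes on a new bond. From C1, the way to O4 runs through N2. Three things are open. Does the barrier change at all? Does the new bond at C1 look different at the transition state? And what of the other new bond, O4-C5?

How high is the barrier in each member? Unless something else is named, an energy here is an electronic energy at ωB97M-V/def2-TZVP on geometries from B3LYP-D3(BJ)/def2-SVP in the gas phase and a barrier is counted from the separated molecules. From the hydrogen member to the ethyl member the barrier in electronic energy above the separated molecules at ωB97M-V/def2-TZVP//B3LYP-D3(BJ)/def2-SVP in the gas phase goes down by 3.0 kcal/mol, from 16.1 kcal/mol to 13.1 kcal/mol. And with the energies taken at the level of the geometries? The barrier in electronic energy above the separated molecules at B3LYP-D3(BJ)/def2-SVP in the gas phase for the ethyl member, 10.2 kcal/mol, is lower than that for the hydrogen member, 13.0 kcal/mol.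

Now the transition state of each member, beginning at the atom that carries the group. How long is C1-N8 there? The hydrogen member has a C1-N8 distance of 2.00 Å at the transition state of the hydrogen member; the ethyl member has a C1-N8 distance of 2.03 Å at the transition state of the ethyl member.

And at the other new bond, how long is O4-C5? O4-C5 at the transition state of the hydrogen member, 2.31 Å, is longer than that bond at the transition state of the ethyl member, 2.22 Å.

Distances are one measure and bond orders another, and the bond orders are of Wiberg's kind, in the IAO basis, at B3LYP-D3(BJ)/def2-SVP. How far have the two new bonds come? The mean share of their change in bond order that the two forming bonds have made at the transition state of the hydrogen member, 22%, and that at the transition state of the ethyl member, 23%, are about the same, and the transition state is early in both members.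

How evenly do the two bonds form? The synchronicity at the transition state of the hydrogen member, 0.75, is smaller than that at the transition state of the ethyl member, 0.85.

Where does the step end? The product is `CCCc1ncno1` for the hydrogen member and `CCCc1nc(CC)no1` for the ethyl member. The reaction energy in electronic energy between the separate, relaxed molecules of the two sides at ωB97M-V/def2-TZVP//B3LYP-D3(BJ)/def2-SVP in the gas phase for the hydrogen member, -58.2 kcal/mol, and that for the ethyl member, -59.0 kcal/mol, are about the same.

Which distance at the transition state goes along with the barrier in this pair?

In this pair the lower barrier in electronic energy above the separated molecules at ωB97M-V/def2-TZVP//B3LYP-D3(BJ)/def2-SVP in the gas phase goes with the shorter O4-C5 distance at the transition state.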